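`C/[CH:1]=[CH:3]/[CH:2]=[CH2:5].O=C/[CH:7]=[CH:4]/Cl`

Two new bonds have to form, one at C5 and one at C1, and no bond breaks: C5-C2, C3-C1 and C7-C4 each drop to a single bond, and C2-C3 rises to a double bond. C1, C3, C2 and C5 make up the diene `C/[CH:1]=[CH:3]/[CH:2]=[CH2:5]`, with the methyl group on C1. C7 and C4 are the alkene carbons of the aldehyde `O=C/[CH:7]=[CH:4]/Cl`, with the formyl group on C7 and the chlorine on C4. The fork lies in the pairing of these atoms. In the meta pairing, `C/[CH:1]=[CH:3]/[CH:2]=[CH2:5].O=C/[CH:7]=[CH:4]/Cl>>C[C@H:1]1[CH:3]=[CH:2][CH2:5][C@@H:7](C=O)[C@@H:4]1Cl`, C5-C7 and C1-C4 form; in the ortho pairing, `C/[CH:1]=[CH:3]/[CH:2]=[CH2:5].O=C/[CH:7]=[CH:4]/Cl>>C[C@@H:1]1[CH:3]=[CH:2][CH2:5][C@@H:4](Cl)[C@@H:7]1C=O`, C5-C4 and C1-C7 form. Each pairing then goes by two names, endo and exo, with one list of changing bonds for both. Endo meta leads to `C[C@H]1C=CC[C@@H](C=O)[C@@H]1Cl`, exo meta to `C[C@H]1C=CC[C@H](C=O)[C@H]1Cl`, endo ortho to `C[C@@H]1C=CC[C@@H](Cl)[C@@H]1C=O` and exo ortho to `C[C@@H]1C=CC[C@H](Cl)[C@H]1C=O`. In all four transition states the reacting atoms form a ring of six atoms, and the formyl C=O is s-cis to the reacting C7-C4 double bond.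

Three questions are open. How far has each new bond come at each transition state? How high is each barrier? What sets the four transition states apart?

For the progress of the new bonds, bond orders are Wiberg bond orders in the IAO basis, at B3LYP-D3(BJ)/def2-SVP. Take the meta pairing under its endo name: C5-C7 stands at 28% of its change in bond order at the transition state of the endo meta path, and C1-C4 stands at 42% of its change in bond order. Taken as a pair, the two forming bonds have made 35% of their change in bond order on average. The exo name comes next: C5-C7 stands at 28% of its change in bond order at the transition state of the exo meta path, and C1-C4 stands at 42% of its change in bond order. As a pair, the two forming bonds have made 35% of their change in bond order on average. Now the energies of these two paths, for which the level is ωB97M-V/def2-TZVP//B3LYP-D3(BJ)/def2-SVP in the gas phase and the energies are given in electronic energy, unless something else is named; a barrier is counted from the separated molecules. The calculation gives the endo name a 17.2 kcal/mol barrier in electronic energy above the separated molecules at ωB97M-V/def2-TZVP//B3LYP-D3(BJ)/def2-SVP in the gas phase on the endo meta path. The step as a whole comes to a reaction energy on the endo meta path of -45.1 kcal/mol in electronic energy between the separate, relaxed molecules of the two sides at ωB97M-V/def2-TZVP//B3LYP-D3(BJ)/def2-SVP in the gas phase. The exo name has an 18.0 kcal/mol barrier in electronic energy above the separated molecules at ωB97M-V/def2-TZVP//B3LYP-D3(BJ)/def2-SVP in the gas phase on the exo meta path. Its step as a whole comes to a reaction energy on the exo meta path of -45.3 kcal/mol in electronic energy between the separate, relaxed molecules of the two sides at ωB97M-V/def2-TZVP//B3LYP-D3(BJ)/def2-SVP in the gas phase.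

The ortho pairing brings the second set of new bonds. Under the endo name, C5-C4 stands at 47% of its change in bond order at the transition state of the endo ortho path, and C1-C7 stands at 21% of its change in bond order. As a pair, the two forming bonds have made 34% of their change in bond order on average. This path has a 16.7 kcal/mol barrier in electronic energy above the separated molecules at ωB97M-V/def2-TZVP//B3LYP-D3(BJ)/def2-SVP in the gas phase on the endo ortho path. Its step as a whole comes to a reaction energy on the endo ortho path of -44.0 kcal/mol in electronic energy between the separate, relaxed molecules of the two sides at ωB97M-V/def2-TZVP//B3LYP-D3(BJ)/def2-SVP in the gas phase. Under the exo name, C5-C4 stands at 46% of its change in bond order at the transition state of the exo ortho path, and C1-C7 stands at 23% of its change in bond order. As a pair, the two forming bonds have made 34% of their change in bond order on average. This path shows an 18.0 kcal/mol barrier in electronic energy above the separated molecules at ωB97M-V/def2-TZVP//B3LYP-D3(BJ)/def2-SVP in the gas phase on the exo ortho path. Its step as a whole comes to a reaction energy on the exo ortho path of -44.9 kcal/mol in electronic energy between the separate, relaxed molecules of the two sides at ωB97M-V/def2-TZVP//B3LYP-D3(BJ)/def2-SVP in the gas phase.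

Now the paths go side by side, the two endo names to begin with: the barrier in electronic energy above the separated molecules at ωB97M-V/def2-TZVP//B3LYP-D3(BJ)/def2-SVP in the gas phase of the endo meta path and that of the endo ortho path lie 0.5 kcal/mol apart, which counts as about the same. The endo ortho path and the endo meta path lie too close to name a winner. For the two exo names, the barrier in electronic energy above the separated molecules at ωB97M-V/def2-TZVP//B3LYP-D3(BJ)/def2-SVP in the gas phase on the exo meta path, 18.0 kcal/mol, and that on the exo ortho path, 18.0 kcal/mol, are about the same. Within the ortho pairing, the barrier in electronic energy above the separated molecules at ωB97M-V/def2-TZVP//B3LYP-D3(BJ)/def2-SVP in the gas phase on the endo ortho path, 16.7 kcal/mol, is lower than that on the exo ortho path, 18.0 kcal/mol. Across the pairings, going from the exo meta path to the endo ortho path lowers the barrier in electronic energy above the separated molecules at ωB97M-V/def2-TZVP//B3LYP-D3(BJ)/def2-SVP in the gas phase by 1.3 kcal/mol, from 18.0 kcal/mol to 16.7 kcal/mol. The four paths span a range of 1.3 kcal/mol between the lowest and the highest value of the barrier in electronic energy above the separated molecules at ωB97M-V/def2-TZVP//B3LYP-D3(BJ)/def2-SVP in the gas phase in the series.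

How evenly do the two new bonds advance? In rising order of the synchronicity at the transition state: the endo ortho path, 0.63, and the exo ortho path, 0.66, about the same; the endo meta path, 0.80, and the exo meta path, 0.80, about the same. Within the ortho pairing, at the transition state of the endo ortho path, C5-C4 is further along than C1-C7. The exo name has its own statement: at the transition state of the exo ortho path, C1-C7 is less advanced than C5-C4. Where do the saddle points stand along the path? The transition state is early in all four paths. The method of the geometries gives its own values as well, for the endo names a 9.8 kcal/mol barrier in electronic energy above the separated molecules at B3LYP-D3(BJ)/def2-SVP in the gas phase on the endo ortho path and a 10.3 kcal/mol barrier in electronic energy above the separated molecules at B3LYP-D3(BJ)/def2-SVP in the gas phase on the endo meta path. For the exo names it gives an 11.2 kcal/mol barrier in electronic energy above the separated molecules at B3LYP-D3(BJ)/def2-SVP in the gas phase on the exo meta path and a 10.9 kcal/mol barrier in electronic energy above the separated molecules at B3LYP-D3(BJ)/def2-SVP in the gas phase on the exo ortho path.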